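`F[C:1]([CH:5]=[CH2:2])=[CH2:7].COC(=O)[C:8](CO)=[CH2:4]`

One position varies in this series: C8, the alkene carbon that bears the ester group. Four groups are tried there: hydroxymethyl, fluoro, methylthio and chloro. The four alkenes are `C=C(CO)C(=O)OC`, `C=C(F)C(=O)OC`, `C=C(SC)C(=O)OC` and `C=C(Cl)C(=O)OC`, and each meets the same fluorinated diene, `C=CC(=C)F`. What does it cost each of them to reach the transition state, and what else changes from member to member along with that cost?

What do all four have in common? The hydroxymethyl member can stand for the drawing: `F[C:1]([CH:5]=[CH2:2])=[CH2:7].COC(=O)[C:8](CO)=[CH2:4]>>COC(=O)[C@@:8]1(CO)[CH2:2][CH:5]=[C:1](F)[CH2:7][CH2:4]1`. The diene has its double bonds between C1 and C7 and between C5 and C2, joined by the single bond C5-C1, and C1 carries the fluorine. The alkene has its double bond between C8 and C4, and C4 is a methylene end. Two bonds form, C2-C8 and C7-C4, and they tie the two ends of the diene to the two ends of the alkene. C5-C1 rises to a double bond. C2-C5, C1-C7 and C8-C4 each drop to a single bond. No bond breaks outright. At the transition state the reacting atoms form a ring of six atoms: C1, C5, C2, C8, C4 and C7. The product, `COC(=O)[C@@:8]1(CO)[CH2:2][CH:5]=[C:1](F)[CH2:7][CH2:4]1`, is a carbon ring of six members that keeps one double bond, between C5 and C1, with the fluorine still on C1.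

What differs, and where does it stand relative to the reacting atoms? The varied group sits directly on C8, an atom of the new bond C2-C8, and it shares that carbon with the ester group. C4 carries two hydrogens in every member, and the diene is the same throughout. As drawn, the members fall into three kinds by the atom bonded to C8: fluoro and chloro put a halogen there, methylthio puts a sulfur that carries a methyl group, and hydroxymethyl puts a carbon that carries the oxygen. In each product C8 ends as a ring carbon with both groups on it, as in `COC(=O)[C@]1(F)CC=C(F)CC1`, `COC(=O)[C@]1(SC)CC=C(F)CC1` and `COC(=O)[C@]1(Cl)CC=C(F)CC1`.

How high is the climb in each member? What follows is electronic energy at ωB97M-V/def2-TZVP on geometries from B3LYP-D3(BJ)/def2-SVP in the gas phase wherever nothing else is named, with each barrier counted from the separated molecules. In rising order of the barrier in electronic energy above the separated molecules at ωB97M-V/def2-TZVP//B3LYP-D3(BJ)/def2-SVP in the gas phase: the chloro member, 17.7 kcal/mol; the hydroxymethyl member, 19.0 kcal/mol, and the fluoro member, 19.9 kcal/mol, about the same; the methylthio member, 21.3 kcal/mol. Across the four, the calculation finds a range of 3.6 kcal/mol between the lowest and the highest value of the barrier in electronic energy above the separated molecules at ωB97M-V/def2-TZVP//B3LYP-D3(BJ)/def2-SVP in the gas phase in the series.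

The next question concerns the bonds at the saddle point. By bond order is meant the Wiberg bond order in the IAO basis, by charge the IAO charge, at B3LYP-D3(BJ)/def2-SVP. Where on the path do these saddle points stand? The transition state is early in all four members. Which of the two new bonds has come further there: C2-C8, at the carbon with the varied group, or C7-C4, at the methylene end? C2-C8 has made 22% of its change in bond order at the transition state of the hydroxymethyl member, while C7-C4 has made 46% of its change in bond order. Next comes the fluoro member: C2-C8 has made 23% of its change in bond order at the transition state of the fluoro member, while C7-C4 has made 45% of its change in bond order. With the sulfur on C8, C2-C8 has made 17% of its change in bond order at the transition state of the methylthio member, while C7-C4 has made 53% of its change in bond order. For the chloro group, C2-C8 has made 21% of its change in bond order at the transition state of the chloro member, while C7-C4 has made 49% of its change in bond order.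

What charge do the four reacting ends carry at the saddle point? C8 holds the varied group, so the alkene comes up for inspection there. In rising order of the charge on C8 at the transition state: the methylthio member, -0.20 e; the chloro member, -0.10 e, and the hydroxymethyl member, -0.09 e, about the same; the fluoro member, 0.21 e. Its partner carbon in the alkene is C4. In rising order of the charge on C4 at the transition state: the fluoro member, -0.28 e; the chloro member, -0.24 e, and the methylthio member, -0.24 e, and the hydroxymethyl member, -0.23 e, about the same. On the diene side, the calculation has -0.24 e on C2 at the transition state of the hydroxymethyl member and -0.25 e on C2 at the transition state of the fluoro member. The other two members have -0.26 e on C2 at the transition state of the methylthio member and -0.24 e on C2 at the transition state of the chloro member. The methylene end C7 stands at -0.29 e on C7 at the transition state of the hydroxymethyl member and -0.29 e on C7 at the transition state of the fluoro member. There the remaining two members have -0.28 e on C7 at the transition state of the methylthio member and -0.29 e on C7 at the transition state of the chloro member.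

One quantity remains: the energy between the two sides of the whole step, from the separate reactants to the separate product. In rising order of the reaction energy in electronic energy between the separate, relaxed molecules of the two sides at ωB97M-V/def2-TZVP//B3LYP-D3(BJ)/def2-SVP in the gas phase: the chloro member, -49.8 kcal/mol, and the fluoro member, -49.2 kcal/mol, about the same; the hydroxymethyl member, -47.6 kcal/mol, and the methylthio member, -47.0 kcal/mol, about the same. Does the reaction energy go along with the barrier here?

Among the four members, in every pair that differs in both, the lower barrier in electronic energy above the separated molecules at ωB97M-V/def2-TZVP//B3LYP-D3(BJ)/def2-SVP in the gas phase goes with the lower reaction energy between the separate, relaxed molecules of the two sides; in two further pairs the barrier differs though the reaction energy does not.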